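For the step `[C@@H](CC[N:4](C(C)C)Cc1ccccc1)(c1cc2c(o1)cccc2)O.[CH3:7][Br:1]>>CC(C)[N@+:4](CC[C@@H](O)c1cc2ccccc2o1)(Cc1ccccc1)[CH3:7].[Br-:1]`, how high is the barrier and how long are the two changing bonds at the saddle point?

The forecaster could see the structures, the bonds that change, the level and the medium, and it could see no number of the calculation. In the substrate, N4 carries an isopropyl group, a benzyl group and a chain bearing a hydroxyl group and a benzofuran ring. N4-C7 forms and C7-Br1 breaks. The product has four carbon groups on N4 and a positive formal charge there, beside a bromide anion. The drawing shows an SN2 attack on an alkyl halide by a tertiary amine.

The forecaster reasoned that the lone pair on N4 would attack C7 from behind. It argued that the transition state would have to build a large dipole with no outside help, and that this would push the barrier up. The forecaster thought that a methyl carbon with a good leaving group and a strong donor at N4 should hold the barrier down. It reasoned that the three groups on N4 should add to the barrier and keep N4-C7 somewhat long. The forecaster judged that the hydroxyl group might stabilise the departing bromine, and that giving up a contact with N4 would offset part of that gain. It expected C7-Br1 to be clearly stretched at the transition state. From this balance the forecaster inferred one figure for the barrier and one length for each changing bond.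

Energies and structures are those of OrbMol v2, which is a neural network potential. Numbers mean gas-phase electronic energy, counted from the complex of the two partners, where nothing else is named. In the calculation the reactants face a barrier of 28.9 kcal/mol. The blind forecast of 20.0 kcal/mol for the barrier lay 8.9 kcal/mol too low. The barrier belongs to one initial conformer.

GFN2-xTB supplied both the charges and the Wiberg bond orders. The computed structure carries a bond order of 0.32 for N4-C7 at the saddle point and a bond order of 0.62 for C7-Br1. The three reacting atoms make an angle N4-C7-Br1 of 169° at the saddle point.

For the bond that breaks, the computation yields C7-Br1 of length 1.95 Å at the path's start and C7-Br1 at 2.41 Å in the transition state. The forecast of 2.45 Å for C7-Br1 proved 0.04 Å too long. For the bond that forms, it has an N4-C7 separation of 1.50 Å at the end of the path and N4-C7 at 2.04 Å at the transition state. The forecast of 2.10 Å for N4-C7 was 0.06 Å too long. The potential imitates ωB97M-V with def2-TZVPD.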